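In `Fc1cc(F)cc(-c2c[c:11]([O:5][CH2:9][CH:7]=[CH2:6])[cH:2][cH:3][cH:8]2)c1>>Fc1cc(F)cc(C2=C[C:11](=[O:5])[C@H:2]([CH2:6][CH:7]=[CH2:9])[CH:3]=[CH:8]2)c1`, the left side is an allyl aryl ether: O5 sits on ring carbon C11 and holds the allyl chain by its methylene carbon C9, and C7 and the terminal methylene carbon C6 carry the chain's double bond. As drawn, from left to right, this step is a Claisen-type [3,3]-sigmatropic rearrangement of an allyl vinyl or allyl aryl ether, sulfide or amine. On one side of C11 stands C2, a ring carbon with one hydrogen, bonded onward to C3 and then to C8, each of these with one hydrogen too. On the other side of C11 stands an unlabelled ring carbon with one hydrogen, and beyond it, bonded to C8, the ring carbon that carries a difluorophenyl group, with fluorine on both positions meta to the link between the two benzene rings. The right side is a ketone built on a six-membered carbon ring. The allyl chain stands on C2 by way of C6, and C9 is the new terminal methylene carbon. C2 carries one hydrogen, the allyl chain, C11 and C3, so it is a stereocentre, drawn as one enantiomer. The two unlabelled ring carbons share a double bond in the ketone. One new bond, C2-C6, forms, and O5-C9 breaks. C11-O5 rises to a double bond and C9-C7 rises to a double bond, while C7-C6 drops to a single bond. Within the ring, C2-C11 and C2-C3 each drop to a single bond, and C3-C8 rises to a double bond. By reaction energy is meant the difference between the reactant and the product, each at its lowest located minimum; one set of geometries, optimised at B3LYP-D3(BJ)/def2-SVP, serves both levels; electronic energies in the gas phase are used throughout. For this step the calculation gives a reaction energy of 13.0 kcal/mol at M06-2X/def2-TZVP and of 9.6 kcal/mol at ωB97M-V/def2-TZVP; the shift is -3.4 kcal/mol. Within the class, over 2,197 counted steps, the median shift is -2.6 kcal/mol and eight of ten fall between -3.4 kcal/mol and -1.4 kcal/mol; among those counted, this step lies at the lower end of that span. Given a further step of the class, the class's rule gives that step's reaction energy at ωB97M-V/def2-TZVP as the one at M06-2X/def2-TZVP less 2.6 kcal/mol, usually to within 1.2 kcal/mol (how far that span reaches from its median); what the margin covers is the shift's spread among the counted steps, not the error of either level. On this step: 13.0 kcal/mol less 2.6 kcal/mol gives 10.4 kcal/mol, where ωB97M-V/def2-TZVP gives 9.6 kcal/mol; the two values lie 0.8 kcal/mol apart, inside the margin.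

How often such an estimate holds was counted on some computed cases of the class; for further cases it may hold less often.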